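The forecaster in this case could see the structures, the bonds that change, the level, the medium and what was asked; it could see no number of the calculation. The reaction as drawn is `CC/[C:1](C)=[S+:9]/[O-:4].COC(=O)[CH:6]=[CH2:7]>>CC[C@@:1]1(C)[S:9][O:4][CH2:7][C@H:6]1C(=O)OC`. The step drawn here, read from left to right, is a 1,3-dipolar cycloaddition of a sulfine (a thiocarbonyl oxide) to an alkene. In the drawing, partner A is `CC/[C:1](C)=[S+:9]/[O-:4]`, which bears C1, O4 and S9, and partner B is `[CH2:7]=[CH:6]C(=O)OC`, which bears C6 and C7.

Partner A has C1 doubly bonded to S9, and S9 carries O4, with a positive formal charge on S9 and a negative one on O4. C1 bears an ethyl and a methyl group. In partner B, C6 bears the ester group and C7 is the unsubstituted terminal carbon. Two bonds form: C1-C6 and O4-C7. Meanwhile C1-S9 and C6-C7 each drop to a single bond. The product ring holds five atoms: C1, S9, O4, C7 and C6.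

The forecaster reasoned from the substitution at each new contact. It expected C1-C6 to stay long at the transition state, with an ethyl and a methyl group on C1 and the ester group on C6. The forecaster judged O4 to be small and nucleophilic and C7 to be electron poor. It expected O4-C7 to be the shorter of the two contacts at the transition state. It reasoned that C1 would pair with the substituted alkene carbon and not with the terminal one, and it expected a barrier above the complex raised by that pairing. The forecaster judged the average degree of bond formation to be moderate, and it concluded that the transition state would be central.

Now to the calculation. Along the computed route, the path runs in one stage. For the energies, what follows is electronic energy at ωB97X-D/def2-TZVP on geometries from B3LYP-D3(BJ)/def2-SVP in the gas phase wherever nothing else is named, with each barrier counted from the complex of the two partners. Measured from the separated molecules, the calculation gives a barrier of 6.7 kcal/mol in electronic energy above the separated molecules at B3LYP-D3(BJ)/def2-SVP in the gas phase. From the complex of the two partners, the climb comes out as a barrier of 26.4 kcal/mol in electronic energy above the complex of the two partners at ωB97X-D/def2-TZVP//B3LYP-D3(BJ)/def2-SVP in the gas phase. The blind forecast of 24.0 kcal/mol for the barrier in electronic energy above the complex of the two partners at ωB97X-D/def2-TZVP//B3LYP-D3(BJ)/def2-SVP in the gas phase lies 2.4 kcal/mol under the calculated value. The step as a whole carries a reaction energy of -20.0 kcal/mol in electronic energy between the minima at the two ends of the path at ωB97X-D/def2-TZVP//B3LYP-D3(BJ)/def2-SVP in the gas phase.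

What does the climb cost each molecule? In the fragments of the transition state, the electronic distortion energy of partner A at B3LYP-D3(BJ)/def2-SVP in the gas phase, 17.5 kcal/mol, is larger than that of partner B, 10.0 kcal/mol. Against that distortion stands an electronic interaction energy of -20.9 kcal/mol between the two distorted partners at the transition state at B3LYP-D3(BJ)/def2-SVP in the gas phase. Which pair of frontier orbitals lies closer? The gap from the HOMO of partner A to the LUMO of partner B at B3LYP-D3(BJ)/def2-SVP, 4.9 eV, is smaller than the gap from the HOMO of partner B to the LUMO of partner A at B3LYP-D3(BJ)/def2-SVP, 5.9 eV.

The geometry of the saddle point comes next. The optimised structure has a C1-C6 distance of 2.40 Å at the transition state. On this distance, the forecast of 2.50 Å for C1-C6 is 0.10 Å longer than the calculated value and counts as a hit. The second new contact shows an O4-C7 distance of 1.91 Å. The forecast of 2.05 Å for O4-C7 is 0.14 Å longer than the calculated value and counts as a hit. The path closes with a C1-C6 distance of 1.56 Å at the product end of the path and an O4-C7 distance of 1.42 Å.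

Distances alone leave open how much bonding exists at the saddle point, and bond orders address that question. Bond orders are Wiberg bond orders in the IAO basis and charges are IAO charges, at B3LYP-D3(BJ)/def2-SVP. In the computed structure, the bond order of O4-C7 at the transition state, 0.48, is larger than that of C1-C6, 0.30. The other three ring bonds show a C1-S9 bond order of 1.30 at the transition state, a C6-C7 bond order of 1.40 and an S9-O4 bond order of 1.08. Charge also passes between the molecules: partner A has given up 0.05 e of charge at the transition state, and partner B has taken up 0.05 e of charge at the transition state. Bond by bond, C1-C6 has made 31% of its change in bond order at the transition state, and O4-C7 has made 48% of its change in bond order. Across the pair, the two forming bonds have made 40% of their change in bond order on average. On the look of the transition state, the blind forecast that the transition state would be central does not hold: this is an early transition state.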